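In `CC[CH2:4]/[CH:3]=[CH:11]\[CH:10]=[CH:8]/[C:1](C(=O)OC)=[CH2:5]>>CC\[CH:4]=[CH:3]/[CH:11]=[CH:10]\[CH:8]=[C:1](\C(=O)OC)[CH3:5]`, the bond to be made is H4-C5 and the bond to be broken is H4-C4. As drawn, from left to right, this step is a [1,7]-sigmatropic hydrogen shift. The reactant is an open-chain conjugated triene and a methyl ester. Its seven reacting carbons form one unbranched chain, in the sequence C4, C3, C11, C10, C8, C1, C5. At one end stands C4, a saturated carbon that carries H4, a second hydrogen and an ethyl group. At the other end stands C5, a terminal methylene carbon joined by a double bond to C1. C1 carries the methyl ester group through the carbonyl carbon of that group and bears no hydrogen. C3, C11, C10 and C8 each carry one hydrogen. Across C3-C11, the atoms C4 and C10 are drawn cis, and across C10-C8, the atoms C11 and C1 are drawn cis. H4 has to pass from C4 to C5, the two ends of the chain. C4-C3, C11-C10 and C8-C1 each rise to a double bond, while C3-C11, C10-C8 and C1-C5 each drop to a single bond. Each carbon of the chain keeps the same neighbours, and the bonds of the ethyl and ester groups stay as drawn. In the product, C5 is a methyl carbon, C1 bears this methyl group and the ester group, and C4 bears one hydrogen and the ethyl group. Across C8-C1, C10 is drawn cis to C5 and trans to the ester carbon. Barriers from the reactant at its lowest located minimum, in electronic energy, in the gas phase, on geometries optimised at B3LYP-D3(BJ)/def2-SVP. This step's barrier is 15.9 kcal/mol at B3LYP/def2-SVP and 13.7 kcal/mol at B3LYP-D3(BJ)/def2-SVP: it moves by -2.2 kcal/mol. Eight of ten of the 151 steps of its class computed alike show a move between -5.0 kcal/mol and -0.9 kcal/mol, with a median of -2.3 kcal/mol: this step lies inside that span. What to allow for on a next step of this class computed alike: 2.7 kcal/mol around the barrier at B3LYP/def2-SVP with the class's median added, as in eight of ten or more of these steps. For this step too the sum came within the allowance: 13.6 kcal/mol, 0.1 kcal/mol from its barrier at B3LYP-D3(BJ)/def2-SVP. B3LYP-D3(BJ)/def2-SVP puts this step's barrier too low: on the same geometries ωB97M-V/def2-TZVP gives 22.0 kcal/mol.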